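I begin with what the forecaster had in front of it: the structures, the bonds that change, the level, the medium and the question. It had no number of the calculation. I read the same drawing now. The step is `CO[C:2](CCCC/[CH:7]=[CH:4]/[CH:1]=[CH2:6])=[CH2:8]>>CO[C@@:2]12CCCC[C@@H:7]1[CH:4]=[CH:1][CH2:6][CH2:8]2`.

The step drawn here, read from left to right, is an intramolecular Diels-Alder reaction.

On the left I see one open chain. C2 carries a methoxy group and is double-bonded to C8, a methylene end. A tether of four methylene carbons runs from C2 to C7. C7 is double-bonded to C4, C4 is single-bonded to C1, and C1 is double-bonded to C6, the other methylene end. On the right I see two fused six-membered rings. The methoxy group stays on C2, which is now a ring junction carbon. C7 is the other junction carbon. C6-C8 forms and C7-C2 forms. C8-C2 drops to a single bond, C4-C7 drops to a single bond, C6-C1 drops to a single bond, and C1-C4 rises to a double bond.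

Now the forecaster's reasoning. The forecaster pictured C6, C1, C4 and C7 as the diene and pictured C2 and C8 as the dienophile. The forecaster reasoned that the methoxy group would make the dienophile electron-rich. It reasoned that the diene had no electron deficiency to offer, so the electronic matching would be poor. The forecaster concluded that the barrier should stand above that of a well-matched reaction. The tether should help, and the twist that the diene needs should cost something. From these points the forecaster guessed a value for the barrier.

The lengths came next. The forecaster reasoned that the oxygen on C2 would push electron density toward C8. It expected C6-C8, between the unsubstituted ends, to be the shorter forming bond. It expected C7-C2, between the two substituted carbons, to be the longer one. The forecaster judged that poor electronic matching should give a central transition state.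

Now the calculation. It locates a saddle point with a single imaginary frequency of 531i cm-1. The ring fusion there is cis. Along the path the bonds change in one stage.

I take the bond between the two methylene ends. The optimised structure has a C6-C8 distance of 2.15 Å at the transition state. The forecast of 2.15 Å for C6-C8 turned out exactly right, which counts as a hit.

Now I go to the two junction carbons. Here the saddle point shows a C7-C2 distance of 2.37 Å. The forecast of 2.40 Å for C7-C2 turned out 0.03 Å too long, which counts as a hit.

I follow both bonds to the far end of the path. They finish as a C6-C8 distance of 1.54 Å at the product end of the path and a C7-C2 distance of 1.56 Å. I also look at the motion across the saddle point. Of the stretching of the two forming bonds in the imaginary mode, C6-C8 makes up 59%.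

Distances are one measure, and bond orders are another. Charges are IAO charges and bond orders are Wiberg bond orders in the IAO basis, at B3LYP-D3(BJ)/def2-SVP. The two new bonds carry a C6-C8 bond order of 0.43 at the transition state and a C7-C2 bond order of 0.28. Among the older bonds I find a C8-C2 bond order of 1.43, a C6-C1 bond order of 1.47 and a C4-C7 bond order of 1.52. The middle bond of the chain shows a C1-C4 bond order of 1.37.

How far have the forming bonds come? C6-C8 stands at 43% of its change in bond order, and C7-C2 stands at 30% of its change in bond order. The two forming bonds have made 36% of their change in bond order on average. The blind forecast that the transition state would be central does not hold: this is an early transition state.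

That leaves the energy. Energies are given in free energy (harmonic, 1 M) at ωB97M-V/def2-TZVP//B3LYP-D3(BJ)/def2-SVP in the gas phase and a barrier is counted from the reactant at its lowest located minimum, unless something else is named. From one end of the step to the other, the calculation gives a -29.5 kcal/mol reaction energy at ωB97M-V/def2-TZVP//B3LYP-D3(BJ)/def2-SVP in the gas phase, in free energy (harmonic, 1 M), between the reactant and the product, each at its lowest located minimum.

I check the medium once, with a polar and a nonpolar continuum. Going from the gas phase to the SMD (solvation model based on density) continuum model of acetonitrile at B3LYP-D3(BJ)/def2-SVP, in electronic energy, moves the barrier, counted from the reactant at its lowest located minimum, by 0.2 kcal/mol: the two values count as about the same. Going from the gas phase to the SMD (solvation model based on density) continuum model of toluene at B3LYP-D3(BJ)/def2-SVP, in electronic energy, moves the barrier, counted from the reactant at its lowest located minimum, by 0.2 kcal/mol: the two values count as about the same.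

Now the barrier itself. One set of structures, the saddle point and the minima on both sides as optimised at B3LYP-D3(BJ)/def2-SVP, gives a barrier in free energy (harmonic, 1 M) above the reactant at its lowest located minimum in the gas phase of 30.2 kcal/mol at B3LYP-D3(BJ)/def2-SVP, 34.1 kcal/mol at M06-2X/6-311+G(d,p), 32.1 kcal/mol at M06-2X/6-31G(d), 28.2 kcal/mol at PBE0-D3(BJ)/def2-SVP and 36.5 kcal/mol at ωB97M-V/def2-TZVP. The blind forecast of 31.0 kcal/mol for the barrier in free energy (harmonic, 1 M) above the reactant at its lowest located minimum at ωB97M-V/def2-TZVP//B3LYP-D3(BJ)/def2-SVP in the gas phase turned out 5.5 kcal/mol too low.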